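Let us put the step on the board: `c1c(ccc(C(F)(F)F)c1)-n1cccc1[CH:3]=[O:1].C1[C:4]([N:6]2CCC[C@H]2C([OH:9])=O)=[CH:2]COC1>>c1cn(c([C@H:3]([OH:1])[C@@H:2]2COCC/[C:4]2=[N+:6]2/CCC[C@H]2C([O-:9])=O)c1)-c1ccc(C(F)(F)F)cc1`. The change drawn is an addition of a proline enamine to an aldehyde.

The forecaster reasoned that the enamine carbon C2 should attack the formyl carbon C3 while the acid delivers H9 to O1. The forecaster pictured charge separation growing in one cyclic transition state, with N6 as an iminium and the acid as a carboxylate. It reasoned that the gas phase would offer nothing to ease that charge except the short internal contact between carboxylate and iminium. The forecaster argued that the proton transfer would be essential because a bare alkoxide would be far too costly. It also argued that the acid would be a poor proton donor until O1 had gained substantial negative charge. The transfer should therefore be advanced but incomplete at the saddle point. The H9-O9 bond should stand clearly stretched beyond its normal length.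

The forecaster judged the aldehyde to be deactivated, with the pyrrole nitrogen donating into the formyl group. It thought the aryl ring with its trifluoromethyl group would offset this only partly. The enamine was thought to be a good donor, with its ring oxygen slightly reducing the nucleophilicity of C2. The forecaster reasoned that the contact of the acid with O1 in the reactants would have to be reorganised. It expected a fairly late transition state because the step would be uphill toward a zwitterion. From all this the forecaster guessed a height for the barrier and a length for the forming C3-C2 bond.

We read the drawn structures once more. The enamine ring has six atoms, one of them oxygen. In the reactants, C2 and C4 share the double bond of that ring, and N6 is bonded to C4. H9 is bonded to O9 of the carboxylic acid. In the product, C3-C2 is a new bond, H9-O9 breaks and O1-H9 forms. C4-C2 falls to a single bond, N6-C4 becomes a double bond, and O1-C3 turns into a single bond. The product carries a formal negative charge on O9 and a formal positive charge on N6.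

Behind the energies and geometries stands OrbMol v2 (a neural network potential). Barriers start from the complex of the two partners, in gas-phase electronic energy, save where noted.

Now we ask how high the climb is. The calculation yields a 16.7 kcal/mol barrier. The blind guess of 14.0 kcal/mol for the barrier proved 2.7 kcal/mol too low. For the step as a whole we write down a 4.7 kcal/mol reaction energy from one end of the path to the other. The barrier comes from a single initial conformer.

Now the forming bond. The product has C3-C2 at 1.57 Å at the end of the path, and the saddle point has C3-C2 at 1.97 Å in the transition structure. The guess of 1.90 Å for C3-C2 proved 0.07 Å too short.

We turn to the bonds around it. The bond orders are Wiberg's, computed with GFN2-xTB. The saddle point shows a C3-C2 bond order of 0.42 at the saddle point, beside a C4-C2 bond order of 1.32 and an N6-C4 bond order of 1.38. At the aldehyde oxygen we write an O1-C3 bond order of 1.41.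

That leaves H9, placed between two oxygens. Its two bond orders in the same structure are an O1-H9 bond order of 0.18 and an H9-O9 bond order of 0.66. On the side of O1, the saddle point has O1-H9 of length 1.47 Å in the transition structure, and the product has O1-H9 of length 1.00 Å at the path's product end. On the side of O9, the reactant has H9-O9 at 0.99 Å at the path's reactant end, and the saddle point has H9-O9 at 1.04 Å at the saddle point. The guess of 1.20 Å for H9-O9 turned out 0.16 Å too long. The potential aims to copy ωB97M-V with def2-TZVPD. One shift fitted to DFT on related steps lowered the energy of the saddle point by three tenths of a kcal/mol.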